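Notes to self on the thiolate plus allyl fluoride case. The forecaster could see the two drawn reactants, the two products, the list of bonds that change, and the level and medium that were asked for. It could see no energy, no distance and no bond order from the calculation. Whatever it said about the saddle point came from the drawings alone.

What the drawings show: `CC[S-:9].C=C[CH2:7][F:5]>>C=C[CH2:7][S:9]CC.[F-:5]`. An anionic sulfur, S9, sits at the end of an ethyl chain. The other molecule has a methylene carbon, C7, that carries F5 and is joined to a vinyl group. S9-C7 forms and C7-F5 breaks. The negative charge is drawn on sulfur on the left and on fluorine on the right. For naming, partner A is `CC[S-:9]`, which bears S9, and partner B is `C=C[CH2:7][F:5]`, which bears F5 and C7.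

Now the forecast, kept short. The forecaster reasoned that C7 is primary and allylic, so that attack from the side opposite F5 would be open. It expected the neighbouring double bond to spread out the charge at the reacting carbon, which should bring the barrier down. Against that, the forecaster thought fluoride a poor leaving group, because the carbon-fluorine bond was thought to be short and strong and the departing anion would carry a concentrated charge. The forecaster judged the thiolate a soft, polarizable nucleophile that should do well at carbon, and it thought the medium would leave the anion reactive. It reasoned that the barrier should come from weighing these points, with the cost of bringing two molecules together counted in. On geometry, the forecaster argued that a poor leaving group would require the carbon-fluorine bond to stretch a good way before fluoride leaves. It expected the sulfur-carbon contact to be still extended, since the forecaster pictured sulfur as a large atom with a long approach. For the position of the saddle point, its guess was central.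

On to the computed structure, geometry first. The breaking bond starts from a C7-F5 distance of 1.42 Å at the reactant end of the path. At the saddle point the optimised geometry has a C7-F5 distance of 1.89 Å at the transition state. The forecast of 1.95 Å for C7-F5 came out 0.06 Å too long, which counts as a hit. The other bond is the new one to sulfur, and the same geometry shows an S9-C7 distance of 2.62 Å. On that contact, the forecast of 2.35 Å for S9-C7 came out 0.27 Å too short. For reference, the finished bond appears as an S9-C7 distance of 1.85 Å at the product end of the path.

Lengths of bonds to different elements are awkward to set side by side, and bond orders are the next thing to note. A definition comes in here: by bond order is meant the Wiberg bond order in the IAO basis, by charge the IAO charge, at B3LYP-D3(BJ)/ma-def2-SVP (with p functions on hydrogen). The calculation finds S9-C7 with a bond order of 0.36 at the transition state and C7-F5 with a bond order of 0.36. Expressed as progress, S9-C7 stands at 36% of its change in bond order, and C7-F5 stands at 56% of its change in bond order. Over both, on average the two forming and breaking bonds stand at 46% of their change in bond order. Where the saddle point lies on the path: the blind forecast that the transition state would be central holds: the saddle point is central. I also want to remember that along the path the bonds change in one stage.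

Charges next, each atom with its starting value. Sulfur goes from S9 with a charge of -0.92 e at the reactant end of the path to S9 with a charge of -0.57 e at the transition state. Fluorine goes from F5 with a charge of -0.38 e at the reactant end of the path to F5 with a charge of -0.71 e at the transition state. Counted per molecule, partner A has given up 0.37 e of charge at the transition state.

Energies come at the end of these notes. The convention: energies are given in free energy (low modes after Grimme, 1 atm) at ωB97X-D/def2-TZVP//B3LYP-D3(BJ)/ma-def2-SVP (with p functions on hydrogen) in a conductor-like polarizable continuum model of acetonitrile, unless something else is named, and a barrier is counted from the separated molecules; the geometries were optimised in that medium too. What does it cost to bring each partner into its saddle-point shape? In the electronic bookkeeping, the 0.2 kcal/mol of electronic energy to distort partner A, the 24.1 kcal/mol of electronic energy to distort partner B and the electronic interaction energy of -12.2 kcal/mol between them add up to the barrier of 12.1 kcal/mol in electronic energy above the separated molecules at B3LYP-D3(BJ)/ma-def2-SVP (with p functions on hydrogen) in a conductor-like polarizable continuum model of acetonitrile. The whole reaction comes with a -8.6 kcal/mol reaction energy in free energy (low modes after Grimme, 1 atm) between the separate, relaxed molecules of the two sides at ωB97X-D/def2-TZVP//B3LYP-D3(BJ)/ma-def2-SVP (with p functions on hydrogen) in a conductor-like polarizable continuum model of acetonitrile. The remaining quantity is the barrier. Here the computation delivers a barrier in free energy (low modes after Grimme, 1 atm) above the separated molecules at ωB97X-D/def2-TZVP//B3LYP-D3(BJ)/ma-def2-SVP (with p functions on hydrogen) in a conductor-like polarizable continuum model of acetonitrile that comes to 31.2 kcal/mol. The blind forecast of 22.0 kcal/mol for the barrier in free energy (low modes after Grimme, 1 atm) above the separated molecules at ωB97X-D/def2-TZVP//B3LYP-D3(BJ)/ma-def2-SVP (with p functions on hydrogen) in a conductor-like polarizable continuum model of acetonitrile came out 9.2 kcal/mol too low.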